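Let us put the step on the board: `COC(=O)[N:1]=[N+:4]=[N-:6].FC(F)C[C:5]#[CH:2]>>COC(=O)[n:1]1[n:4][n:6][cH:2][c:5]1CC(F)F`. Two bonds have to be made, N1-C5 and N6-C2, and nothing is drawn as breaking outright. On the left we have an azide chain running N1, N4, N6, with the ester group on N1. Beside it stands a triple bond between C5 and C2, with the difluoroethyl group on C5 and a hydrogen on C2. The new bond N1-C5 joins the nitrogen that bears the ester group to the carbon that bears the difluoroethyl group. The new bond N6-C2 joins the terminal nitrogen to the terminal carbon. The product as drawn holds a five-membered ring of three nitrogens and two carbons.

As drawn, from left to right, this step is a 1,3-dipolar cycloaddition of an azide to an alkyne.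

The saddle point and the minima on both sides were optimised at B3LYP-D3(BJ)/def2-SVP, and each other level we take up is a single point on those geometries. How high does the saddle point stand above the separated molecules? How far does that number differ from level to level? And what does each level give for the reaction energy?

Here the level is B3LYP-D3(BJ)/def2-SVP in the gas phase, energies are told in electronic energy and a barrier is measured from the separated molecules, save where something else is named.

We take the shifts in the barrier before the barriers themselves, one level at a time. Here is the first of the two single-point levels: with B3LYP-D3(BJ)/def2-SVP as the reference, M06-2X/6-31G(d)//B3LYP-D3(BJ)/def2-SVP gives a barrier, counted from the separated molecules, that is 4.5 kcal/mol higher, in electronic energy in the gas phase. Now the second of them: with B3LYP-D3(BJ)/def2-SVP as the reference, ωB97X-D/def2-TZVP//B3LYP-D3(BJ)/def2-SVP gives a barrier, counted from the separated molecules, that is 9.4 kcal/mol higher, in electronic energy in the gas phase.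

What are the barriers themselves, written out in that same order of levels? Keeping the structures of the saddle point and of the minima on both sides as B3LYP-D3(BJ)/def2-SVP gave them, the barrier in electronic energy above the separated molecules in the gas phase is 11.5 kcal/mol at B3LYP-D3(BJ)/def2-SVP, 16.0 kcal/mol at M06-2X/6-31G(d) and 20.9 kcal/mol at ωB97X-D/def2-TZVP.

Now we turn to the two ends of the path, the product against the separated reactants. The geometry's own level gives a -68.9 kcal/mol reaction energy at B3LYP-D3(BJ)/def2-SVP in the gas phase, in electronic energy, between the separate, relaxed molecules of the two sides. Next on the board comes a -73.3 kcal/mol reaction energy at M06-2X/6-31G(d)//B3LYP-D3(BJ)/def2-SVP in the gas phase, in electronic energy, between the separate, relaxed molecules of the two sides. The remaining entry is a -66.1 kcal/mol reaction energy at ωB97X-D/def2-TZVP//B3LYP-D3(BJ)/def2-SVP in the gas phase, in electronic energy, between the separate, relaxed molecules of the two sides.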